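Look at the reactant `C[O:5][CH:2](C)[NH:3][N:7]=O` before anything else. C2 is the crossroads of the molecule: it carries a methyl group, a hydrogen, the methoxy oxygen O5 and the nitrogen N3. N3 has one hydrogen and is bonded to N7, the nitrogen of the nitroso group. On the product side you find `[H]/[N:3]=[CH:2]/C` and `C[O:5][N:7]=O`.

Which bonds have to change to get there? O5-N7 forms. N3-N7 breaks. C2-O5 breaks. C2-N3 rises to a double bond. The four reacting atoms O5, C2, N3 and N7 make up a ring of four atoms at the transition state, so the methoxy group passes from carbon to the nitroso nitrogen inside one molecule.

What would you guess with the structures alone in front of you? A forecaster who saw no number tried it. The forecaster reasoned that the lone pair on N3 could push toward C2 and make the loss of the methoxy oxygen cheap. It therefore expected C2-O5 to change before N3-N7, with the nitrogen-nitrogen bond expected to give way only once the oxygen had a developed contact with N7. The forecaster pictured a path with one saddle point that would still run in two stages, a loosening at the carbon and then the transfer with the nitrogen-nitrogen cleavage. The transition state was expected to be central. For the height, the forecaster argued that the four-membered ring and the charge separation should cost energy, and that the polar push from N3 should keep the barrier within reach.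

Now walk the path. Two conventions come along. For the energies, unless something else is named, an energy here is an electronic energy at B3LYP-D3(BJ)/def2-SVP in the gas phase, and a barrier is counted from the minimum at the reactant end of the path. For the bonds, by bond order is meant the Wiberg bond order in the IAO basis, by charge the IAO charge.

Stop at a point on the way up and look at all three forming or breaking bonds of the ring at once: 26% into the stretch of the path in which the bonds change, the electronic energy at B3LYP-D3(BJ)/def2-SVP in the gas phase stands at 34.8 kcal/mol above the minimum at the reactant end of the path; O5-N7 is 2.18 Å long (bond order 0.12), N3-N7 is 1.77 Å long (0.75), C2-O5 is 1.48 Å long (0.86).

Where is the top, and how do the same three bonds stand there? Keep your eye on the two contacts of O5 and on the nitrogen-nitrogen distance: 55% into that stretch the energy stands at 52.3 kcal/mol; O5-N7 is 1.98 Å long (bond order 0.44), N3-N7 is 2.03 Å long (0.38), C2-O5 is 2.00 Å long (0.31).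

On the position of that top: the blind forecast that the transition state would be central holds: judged by how far the bond changes have come, the transition state is central.

Do the bonds change one after the other? For the pair at N7 the calculation gives an answer: along the path N3-N7 changes before O5-N7. The guess that the nitrogen-nitrogen bond would give way only once the oxygen had a developed contact with N7 does not hold. On the sequence of the two breaking bonds: the blind forecast that C2-O5 would change before N3-N7 along the path meets numbers that point both ways: on the way up they put N3-N7 ahead, while at the top C2-O5 has the slightly lower bond order, so neither bond leads by enough on every measure for a firm call. On the shape of the path: the forecast that the path would run in two stages does not hold: the path has a single stage.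

How high is the climb? The calculation gives a barrier of 52.3 kcal/mol in electronic energy above the minimum at the reactant end of the path at B3LYP-D3(BJ)/def2-SVP in the gas phase. With single-point energies on the same geometries it gives a barrier of 58.7 kcal/mol in electronic energy above the minimum at the reactant end of the path at ωB97M-V/def2-TZVP//B3LYP-D3(BJ)/def2-SVP in the gas phase. On the height: the blind forecast of 38.0 kcal/mol for the barrier in electronic energy above the minimum at the reactant end of the path at B3LYP-D3(BJ)/def2-SVP in the gas phase came out 14.3 kcal/mol too low.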